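`FC(F)[C:7](C(F)F)=[S:3].C[C:5](=[O:6])[O:10][OH:4]`

Two difluoromethyl groups sit on C7, the thiocarbonyl carbon of `FC(F)[C:7](C(F)F)=[S:3]`, and S3 is the sulfur at the end of that double bond. The second molecule is the peracid `C[C:5](=[O:6])[O:10][OH:4]`: a methyl group and the carbonyl oxygen O6 sit on C5, and C5 also carries the peroxy chain, in which O10 is bonded to O4 and O4 bears the hydrogen H4. The step as drawn is `FC(F)[C:7](C(F)F)=[S:3].C[C:5](=[O:6])[O:10][OH:4]>>FC(F)[C:7](C(F)F)=[S:3]=[O:4].C[C:5]([OH:6])=[O:10]`. The step drawn here, read from left to right, is an oxidation of a thiocarbonyl compound at sulfur to a sulfine (a thiocarbonyl oxide) by a peracid.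

Reading the two sides against each other, O4 ends on S3 and H4 ends on O6. Two bonds form, S3-O4 and H4-O6, and two break, O4-H4 and O4-O10. C5-O6 drops to a single bond, and O10-C5 rises to a double bond. C7 keeps both difluoromethyl groups, and C5 keeps its methyl group. How high is the barrier of this step, and how far does its value differ from level to level? How far apart do the reaction energies lie?

The saddle point and the minima on both sides were optimised at B3LYP-D3(BJ)/def2-SVP in the gas phase, and each other level is a single point on those optimised structures. Barriers are counted from the separated molecules; unless something else is named they are given in electronic energy, in the gas phase, at B3LYP-D3(BJ)/def2-SVP. The calculation gives a 10.6 kcal/mol barrier in electronic energy above the separated molecules at B3LYP-D3(BJ)/def2-SVP in the gas phase. Two single-point levels come next, and their names differ in the basis set alone. The first of them yields a 25.5 kcal/mol barrier in electronic energy above the separated molecules at M06-2X/6-31G(d)//B3LYP-D3(BJ)/def2-SVP in the gas phase. The second yields a 25.6 kcal/mol barrier in electronic energy above the separated molecules at M06-2X/def2-TZVP//B3LYP-D3(BJ)/def2-SVP in the gas phase.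

Now the reaction energies, taken in the same order of levels. The step comes out with a -40.1 kcal/mol reaction energy in electronic energy between the separate, relaxed molecules of the two sides at B3LYP-D3(BJ)/def2-SVP in the gas phase. The first single-point level assigns it a -37.8 kcal/mol reaction energy in electronic energy between the separate, relaxed molecules of the two sides at M06-2X/6-31G(d)//B3LYP-D3(BJ)/def2-SVP in the gas phase. The second assigns it a -50.8 kcal/mol reaction energy in electronic energy between the separate, relaxed molecules of the two sides at M06-2X/def2-TZVP//B3LYP-D3(BJ)/def2-SVP in the gas phase.

How large is the shift of the barrier at each single-point level? The two levels are taken in turn. Set against B3LYP-D3(BJ)/def2-SVP, M06-2X/6-31G(d)//B3LYP-D3(BJ)/def2-SVP raises the barrier, counted from the separated molecules, by 14.9 kcal/mol, both in electronic energy in the gas phase. Then, set against B3LYP-D3(BJ)/def2-SVP, M06-2X/def2-TZVP//B3LYP-D3(BJ)/def2-SVP raises the barrier, counted from the separated molecules, by 15.0 kcal/mol, both in electronic energy in the gas phase. Outside that comparison, ωB97M-V/def2-TZVP, which benchmarks usually find more accurate, gives this step a barrier of 22.7 kcal/mol on the same geometries.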